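Made and broken bonds are named by the labels of `C[C:1](/[CH:9]=[N:7]/c1ccc(C2OCCO2)cc1)=[N+:3]=[N-:2]>>C[c:1]1[cH:9][n:7](-c2ccc(C3OCCO3)cc2)[n:2][n:3]1`: N7-N2 forms, and no bond breaks. As drawn, from left to right, this step is a ring closure of an alpha-diazoimine to a 1,2,3-triazole. The left-hand molecule is an open chain that joins a diazo group to an imine: C1 is the diazo carbon, N3 the central diazo nitrogen with a formal positive charge, N2 the terminal diazo nitrogen with a formal negative charge, C9 the imine carbon and N7 the imine nitrogen. These five atoms lie in a row, N7, C9, C1, N3, N2, with N7 and N2 at its two ends, so the new bond joins the ends of the row. The right-hand molecule, an isomer of the left-hand one, is a neutral triazole, a five-membered ring of three nitrogen atoms and two carbon atoms. In the Kekulé drawing of that ring, N7-C9, an imine double bond on the left, drops to a single bond. C9-C1, a single bond on the left, rises to a double bond, and C1-N3, a double bond on the left, drops to a single bond. Outside the five atoms, C1 carries a methyl group and C9 a hydrogen atom. N7 carries a phenyl ring, and the para position of that ring bears a dioxolane ring through the carbon between its two oxygen atoms. Throughout this class one molecule becomes another; a single level serves throughout, B3LYP-D3(BJ)/def2-SVP in the gas phase, for geometries and harmonic frequencies too; both reaction energies are differences between the minima at the two ends of the path, product side less reactant side. This step's reaction energy: -21.1 kcal/mol in electronic energy, -19.1 kcal/mol with zero-point energy; the correction is +2.0 kcal/mol. Every vibration keeps some energy even at absolute zero, its zero-point energy; no molecule is gained or lost here, so the correction reflects stiffer or softer vibrations, not more or fewer of them. Taking every class together, over 550 computed steps in which one molecule becomes another, none larger than 23 non-hydrogen atoms, the median of the corrections is +0.3 kcal/mol and four in five fall between -1.0 kcal/mol and +2.1 kcal/mol; where no class is known, nothing is added to the electronic reaction energy; keep a margin of 1.8 kcal/mol. Set apart as this class, 38 counted steps show a median correction of +2.0 kcal/mol, with +2.0 kcal/mol to +2.2 kcal/mol for four in five; this step lies at the lower end of that range. To estimate the reaction energy with zero-point energy of a further step of this class, add 2.0 kcal/mol to its electronic reaction energy and allow 0.2 kcal/mol, as far as that range reaches from the median; the two margins come from how far the corrections scatter; the error of the level itself is in neither. This step by the coarser rule: -21.1 kcal/mol unchanged, against -19.1 kcal/mol from the calculation, a gap of 2.0 kcal/mol, outside that rule's margin of 1.8 kcal/mol. With the class's median, -21.1 kcal/mol plus 2.0 kcal/mol, the estimate for this step, -19.1 kcal/mol, meets the computed value to the tenth; here the class's rule comes nearer.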